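Bonds to make and break in `O=[S:7]1CCCC1.C[C:3](=[O:5])[O:1][OH:9]>>O=[S:7]1(=[O:9])CCCC1.C[C:3]([OH:5])=[O:1]`: S7-O9 forms, H9-O5 forms, O9-H9 breaks and O9-O1 breaks. The step drawn here, read from left to right, is an oxidation of a sulfoxide to a sulfone by a peracid.

The sulfoxide `O=[S:7]1CCCC1` is a five-membered ring of four carbons and one sulfur, with an oxygen on the sulfur. S7 carries one oxygen in the sulfoxide and two in the sulfone. The peracid `C[C:3](=[O:5])[O:1][OH:9]` has a methyl group on C3, a double bond from C3 to O5 and a single bond from C3 to O1. O1 is joined to O9, and O9 carries H9. So O9 is the atom that moves over to S7, and H9 is the atom that moves over to O5. O9 gives up both of its bonds, to O1 and to H9, and is bonded to S7 alone in `O=[S:7]1(=[O:9])CCCC1`. Counting through the peracid, O9 and O5 are three bonds apart: O9 to O1, O1 to C3, C3 to O5. On the acid side, C3-O5 drops to a single bond and O1-C3 rises to a double bond, which gives `C[C:3](=[O:1])[OH:5]`, with the former H9 now on O5.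

What I want from the path: how high it climbs, where its top lies and in what sequence these bonds move. Two conventions for these notes. By bond order is meant the Wiberg bond order in the IAO basis. Unless something else is named, an energy here is an electronic energy at B3LYP-D3(BJ)/def2-SVP in the gas phase, and a barrier is counted from the complex of the two partners.

Now the path, with an eye on S7-O9 and O9-O1: at 4% of the stretch of the path in which the bonds change the electronic energy at B3LYP-D3(BJ)/def2-SVP in the gas phase is 6.8 kcal/mol above the complex of the two partners, with S7-O9 at 2.39 Å (bond order 0.09), H9-O5 at 1.76 Å (0.09), O9-H9 at 0.99 Å (0.75), O9-O1 at 1.50 Å (0.87).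

Where does the transition state lie? The transition state comes at 36% of the stretch of the path in which the bonds change. And how high is it? The saddle point comes out as a 12.2 kcal/mol barrier in electronic energy above the complex of the two partners at B3LYP-D3(BJ)/def2-SVP in the gas phase. Right beside it stands a 22.0 kcal/mol barrier in electronic energy above the complex of the two partners at ωB97M-V/def2-TZVP//B3LYP-D3(BJ)/def2-SVP in the gas phase. How far have the bond changes come there? Judged by how far the bond changes have come at the transition state, 24% on average (under 40% early, over 60% late), the transition state is early; the per cent of the stretch says where it lies on the way, which is another measure. Which bond has come furthest at the saddle point? At the transition state, S7-O9 is less advanced than O9-O1, and at the transition state, O9-O1 is further along than O9-H9.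

Now O9-O1 and S7-O9 once more: at 49% of the stretch of the path in which the bonds change the electronic energy at B3LYP-D3(BJ)/def2-SVP in the gas phase is 11.2 kcal/mol above the complex of the two partners, with S7-O9 at 2.00 Å (bond order 0.46), H9-O5 at 1.64 Å (0.16), O9-H9 at 1.02 Å (0.71), O9-O1 at 1.92 Å (0.38). At 49% of that stretch the path is not yet at its end: the energy there lies 74.8 kcal/mol above the minimum at the product end of the path. The calculation puts the step at a -63.6 kcal/mol reaction energy in electronic energy between the minima at the two ends of the path at B3LYP-D3(BJ)/def2-SVP in the gas phase.

Do the bonds change together or one after the other? Along the path S7-O9 lags behind O9-O1, and along the path S7-O9 changes before H9-O5. Along the path H9-O5 and O9-H9 change together. The path has a single stage. A basis as small as def2-SVP describes oxidised sulfur poorly. On the same geometries the more reliable ωB97M-V/def2-TZVP gives this step a reaction energy of -78.4 kcal/mol.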